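What can be read off the drawing before any number is brought in? The reactant `C[C:9]1=[CH:7][N:6](N)CO1` is a five-membered ring. In it N6 carries an amino group and is joined on one side to C7 and on the other to a methylene group that leads on to the ring oxygen. C7 bears one hydrogen and is drawn doubly bonded to C9. C9 carries a methyl group and the ring oxygen. The product `C[C@:9]12OC[N@@+:6]1(N)[CH-:7]2` keeps all of these attachments and has one bond in addition. N6-C9 forms. N6 is already bonded to C7, so the new bond closes a ring of three atoms on the side of the five-membered ring. As drawn, N6 then carries a formal positive charge, and C7 a formal negative charge. The bond C9-C7 drops to a single bond. No bond is broken.

What would one expect from this alone? The forecaster reasoned that the amino group and the ring oxygen feed electron density into the reactant, so that N6 should feel no pull toward C9. It thought that the negative charge growing on C7 would have only the neighbouring positive nitrogen to lean on, and that such a separation of charge should be costly with no medium around it. The forecaster concluded that the product should lie high and that the transition state should therefore come late. Since only one bond forms, it expected one smooth climb through one transition state, with no stop on the way. The climb itself was expected to be costly.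

Each of these points needs a number, and the numbers need their conventions. For the energies, barriers are counted from the minimum at the reactant end of the path; unless something else is named they are given in electronic energy, in the gas phase, at B3LYP-D3(BJ)/def2-SVP. For the bonding, by bond order is meant the Wiberg bond order in the IAO basis, by charge the IAO charge.

The thing to watch along the path is the gap between N6 and C9. How does it stand in the middle of the stretch? The calculation gives this answer for the molecule there: 50% into the stretch of the path in which the bonds change, the electronic energy at B3LYP-D3(BJ)/def2-SVP in the gas phase stands at 80.7 kcal/mol above the minimum at the reactant end of the path; N6-C9 is 1.82 Å long (bond order 0.47).

Where on this stretch is the top? According to the calculation, the transition state lies at 57% of the stretch of the path in which the bonds change. On the position: the blind forecast that the transition state would be late holds: judged by how far the bond changes have come, the transition state is late.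

How high is that top? The calculation gives an 81.0 kcal/mol barrier in electronic energy above the minimum at the reactant end of the path at B3LYP-D3(BJ)/def2-SVP in the gas phase. A second level on the same geometry gives an 81.5 kcal/mol barrier in electronic energy above the minimum at the reactant end of the path at ωB97M-V/def2-TZVP//B3LYP-D3(BJ)/def2-SVP in the gas phase. On the height: the blind forecast of 65.0 kcal/mol for the barrier in electronic energy above the minimum at the reactant end of the path at B3LYP-D3(BJ)/def2-SVP in the gas phase came out 16.0 kcal/mol too low.

What remains to be asked is where N6 and C9 stand, and what the energy is, at the product end of the stretch. There the calculation finds that 98% into the stretch of the path in which the bonds change, the electronic energy at B3LYP-D3(BJ)/def2-SVP in the gas phase stands at 78.1 kcal/mol above the minimum at the reactant end of the path; N6-C9 is 1.57 Å long (bond order 0.75).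

Is there any stop between the two ends? On the shape of the path: the blind forecast that the path would run in one stage holds: the path has a single stage.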